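Draw the methylthio case and the groups are easy to place: `CS/[CH:4]=[CH:5]/[CH:2]=[CH2:9].c1coc([CH:8]=[O:7])n1>>CS[C@@H:4]1[CH:5]=[CH:2][CH2:9][C@@H:8](c2ncco2)[O:7]1`. In the diene `CS/[CH:4]=[CH:5]/[CH:2]=[CH2:9]`, C9 is a bare methylene end and C4 carries the methylthio group through sulfur. In the aldehyde `c1coc([CH:8]=[O:7])n1`, C8 carries a five-membered ring with one nitrogen and one oxygen in it. The second reaction keeps this aldehyde and swaps the diene for `C/[CH:4]=[CH:5]/[CH:2]=[CH2:9]`, with a methyl group on C4. That is the one change, and it sits directly on a reacting atom. C9-C8 forms and C4-O7 forms, which closes a six-membered ring of C4, C5, C2, C9, C8 and O7. In the same step C2-C5 rises to a double bond, and C4-C5, C2-C9 and C8-O7 drop to single bonds.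

The forecaster reasoned that the carbonyl at C8 would be a good electrophile and that the diene would serve as the electron-rich partner. It reasoned that methyl would donate only weakly. The forecaster argued that a sulfur lone pair would feed the diene directly and place more nucleophilic character at C9. It thought the polarizable sulfur on C4 would cushion charge gathering there as C4-O7 formed. The forecaster expected the methylthio diene to have the lower barrier. It guessed a size for the gap between the two as well.

The level is ωB97M-V/def2-TZVP//B3LYP-D3(BJ)/def2-SVP in the gas phase, the energies are given in electronic energy and a barrier is counted from the separated molecules, unless something else is named. The members are compared by their exo transition states, and the endo ones are left out. The blind forecast that the methylthio member would have the lower barrier holds: the barrier in electronic energy above the separated molecules at ωB97M-V/def2-TZVP//B3LYP-D3(BJ)/def2-SVP in the gas phase for the methyl member, 21.2 kcal/mol, is higher than that for the methylthio member, 18.0 kcal/mol. On the size of the gap, the blind forecast of 3.0 kcal/mol for the gap by which the methylthio member would lie below the other, both barriers taken in electronic energy above the separated molecules at ωB97M-V/def2-TZVP//B3LYP-D3(BJ)/def2-SVP in the gas phase, came out 0.2 kcal/mol too small, which counts as a hit. Read from one member to the other, the barrier in electronic energy above the separated molecules at ωB97M-V/def2-TZVP//B3LYP-D3(BJ)/def2-SVP in the gas phase of the methyl member lies 3.2 kcal/mol above that of the methylthio member.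

Now the two transition states. The varied group stands on C4, and the bond to look at next is C4-O7. C4-O7 at the transition state of the methyl member, 1.96 Å, is shorter than that bond at the transition state of the methylthio member, 2.04 Å. The other new bond closes at the methylene end. Turning to that bond, C9-C8 at the transition state of the methylthio member, 2.05 Å, is shorter than that bond at the transition state of the methyl member, 2.16 Å.

Next comes the progress of the bonds, and the bond orders are of Wiberg's kind, in the IAO basis, at B3LYP-D3(BJ)/def2-SVP. The mean share of their change in bond order that the two forming bonds have made at the transition state of the methylthio member, 42%, and that at the transition state of the methyl member, 41%, are about the same. At the transition state of the methyl member, C9-C8 and C4-O7 are about equally far along. The synchronicity puts one figure on how evenly the two bonds change: the synchronicity at the transition state of the methyl member, 0.99, is larger than that at the transition state of the methylthio member, 0.82. On the path as a whole, the transition state is central in both members. Where the step ends, the reaction energy in electronic energy between the separate, relaxed molecules of the two sides at ωB97M-V/def2-TZVP//B3LYP-D3(BJ)/def2-SVP in the gas phase for the methyl member, -29.3 kcal/mol, is higher than that for the methylthio member, -31.1 kcal/mol.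

Does the C9-C8 distance go along with the barrier here?

In this pair the lower barrier in electronic energy above the separated molecules at ωB97M-V/def2-TZVP//B3LYP-D3(BJ)/def2-SVP in the gas phase goes with the shorter C9-C8 distance at the transition state.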